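In `C/[N+:1]([CH2-:6])=[CH:3]/C.CC(=O)O[CH:8]=[CH2:9]>>CC(=O)O[C@H:8]1[C@H:3](C)[N:1](C)[CH2:6][CH2:9]1`, C3-C8 and C6-C9 are the new bonds to be made, and C3-N1 and C8-C9 are the double bonds that each drop to a single bond. The step drawn here, read from left to right, is a 1,3-dipolar cycloaddition of an azomethine ylide to an alkene.

What is the ylide? N1 carries a formal positive charge and a methyl group. It is joined to C3 by a double bond and to C6 by a single bond. C3 carries one hydrogen and a methyl group. C6 is a methylene end with a formal negative charge.

What is the alkene? It is vinyl acetate, with the double bond between C8 and C9. C8 carries one hydrogen and the oxygen of the acetate ester group. C9 is a methylene end and carries two hydrogens.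

Which atom of one molecule meets which atom of the other? The new bond C3-C8 joins the methyl-bearing carbon of the ylide to the oxygen-bearing carbon of the alkene. The new bond C6-C9 joins the two methylene ends.

What is new in the product, `CC(=O)O[C@@H:8]1[CH2:9][CH2:6][N:1](C)[C@H:3]1C`? It has a saturated five-membered ring made of N1 and the four carbons C3, C8, C9 and C6. N1 bears three carbons and no formal charge, and C6 has none either. C3 and C8 are neighbouring ring carbons, each with one hydrogen and a defined configuration as drawn, C3 with its methyl group and C8 with its acetate oxygen.

Gas phase, electronic energies, barriers from the complex of the two partners; the geometries come from B3LYP-D3(BJ)/def2-SVP. A complex of the two molecules lies 7.9 kcal/mol below them at B3LYP-D3(BJ)/def2-SVP, and the saddle point 4.4 kcal/mol below them: counted from the separated molecules the barrier would be negative, so the barriers here count from the complex. Keep basis-set superposition in mind: with a double-zeta basis, partners that sit close use each other's basis functions, so the complex and the saddle point both come out a few kcal/mol too low relative to the separated molecules.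

+1.3 kcal/mol: by so much this step's barrier moves from B3LYP-D3(BJ)/def2-SVP, 3.5 kcal/mol, to ωB97M-V/def2-TZVP, 4.8 kcal/mol. For that change the class's median is +1.5 kcal/mol over 308 steps computed alike; eight of ten lie between +0.4 kcal/mol and +2.5 kcal/mol; this step lies inside that span. What to allow for on a next step of this class computed alike: 1.1 kcal/mol around the barrier at B3LYP-D3(BJ)/def2-SVP with the class's median added, as in eight of ten or more of these steps. For this step the sum is 5.0 kcal/mol and the barrier at ωB97M-V/def2-TZVP 4.8 kcal/mol: 0.2 kcal/mol apart, within the allowance; without the median added the miss is 1.3 kcal/mol; this step is one of the 308 steps counted.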